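Start with the drawing and with what sits where: `C[C@@:2]1(c2ncco2)[CH2:9][C:1](=O)[O:3]1>>C[C:2](c1ncco1)=[O:3].O=[C:1]=[CH2:9]`. Take the left side first. Which atoms make up the ring? Four of them: C2, C9, C1 and O3, in that order, in a four-membered ring closed by the bond from O3 back to C2. What does C2 carry beyond its ring neighbours? It carries a methyl group and an oxazole ring, attached through the carbon that lies between the nitrogen and the oxygen of that five-membered ring. With C9 and O3, this gives C2 four different neighbours, and the drawing specifies its configuration. Next to it, C9 is a methylene carbon with two hydrogens and no further group. C1 is the carbonyl carbon of the lactone, bonded to C9, to O3 and to its carbonyl oxygen outside the ring. The step drawn here, read from left to right, is a [2+2] cycloreversion of a beta-lactone to a ketene and a carbonyl compound.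

So which bonds change? Two bonds of the ring break: C9-C2 and O3-C1. Each of the other two ring bonds, C9-C1 and C2-O3, rises to a double bond. What is new on the right side? C2 and O3 now form the carbonyl group of a ketone, with the methyl group and the oxazole ring on C2, and C2 is a stereocentre no longer. C1 now bears two double bonds, one to C9 and one to its oxygen, and C9 keeps its two hydrogens. The oxazole ring stands unchanged on both sides of the arrow.

On geometries from B3LYP-D3(BJ)/def2-SVP throughout: electronic energies in the gas phase, with barriers from the reactant at its lowest located minimum. At B3LYP-D3(BJ)/def2-SVP this step's barrier is 48.7 kcal/mol, at B3LYP-D3(BJ)/def2-TZVP 46.4 kcal/mol: a move by -2.3 kcal/mol. That move has a median of -2.7 kcal/mol in its class (161 steps computed alike) and runs from -3.6 kcal/mol to -2.3 kcal/mol in eight of ten: this step lies at the upper edge of that span. A next step of this class computed alike: its barrier at B3LYP-D3(BJ)/def2-SVP plus the class's median, give or take 0.9 kcal/mol, is what to expect at B3LYP-D3(BJ)/def2-TZVP: it held in eight of ten or more of these steps. Tried on this step: 46.0 kcal/mol expected, 46.4 kcal/mol found at B3LYP-D3(BJ)/def2-TZVP: off by 0.4 kcal/mol, inside the allowance. B3LYP-D3(BJ)/def2-TZVP puts this step's barrier too low: on the same geometries ωB97M-V/def2-TZVP gives 56.9 kcal/mol.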